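`C=C/[CH:5]=[N+:4](/C)[O-:3].C[C:7](C)=[CH:8]CC#N`

The bonds to make are C5-C8 and O3-C7, and the bonds that drop to a single bond are C5-N4 and C8-C7, in the reaction as drawn: `C=C/[CH:5]=[N+:4](/C)[O-:3].C[C:7](C)=[CH:8]CC#N>>C=C[C@H:5]1[N:4](C)[O:3][C:7](C)(C)[C@H:8]1CC#N`. As drawn, from left to right, this step is a 1,3-dipolar cycloaddition of a nitrone to an alkene. In the nitrone, N4 carries the formal positive charge and a methyl group, O3 carries the formal negative charge, and C5 bears a vinyl group and one hydrogen. In the alkene, C7 bears two methyl groups, while C8 bears one hydrogen and the cyanomethyl group. The ends of the three-atom unit of the nitrone are O3 and C5, and the alkene offers C7 and C8, so O3 joins C7 and C5 joins C8. The ring of the product has five atoms, N4, O3, C7, C8 and C5, and its formal charges are gone: N4 is bonded to O3, C5 and its methyl group. The path discussed here is the exo one, with the cyanomethyl group as the reference group. How high the path climbs and how the two new bonds are timed cannot be read from the drawing, and for these the discussion turns to the calculation.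

The setting, unless another is named: electronic energy, B3LYP-D3(BJ)/def2-SVP, the gas phase, with a barrier measured from the complex of the two partners. The charges are IAO charges and the bond orders are of Wiberg's kind, in the IAO basis. The pairs of atoms to watch are C5 with C8 and O3 with C7. At 3% of the stretch of the path in which the bonds change, the electronic energy at B3LYP-D3(BJ)/def2-SVP in the gas phase is 10.4 kcal/mol above the complex of the two partners, with C5-C8 at 2.82 Å (bond order 0.04), O3-C7 at 2.49 Å (0.06).

Where does the transition state lie? The transition state comes at 52% of the stretch of the path in which the bonds change. How high is that saddle point? The calculation gives a barrier that comes to 23.0 kcal/mol in electronic energy above the complex of the two partners at B3LYP-D3(BJ)/def2-SVP in the gas phase. Beside it stands a barrier that comes to 24.9 kcal/mol in electronic energy above the complex of the two partners at ωB97M-V/def2-TZVP//B3LYP-D3(BJ)/def2-SVP in the gas phase. How far have the bond changes come at that saddle point? Judged by how far the bond changes have come at the transition state, 41% on average (under 40% early, over 60% late), the transition state is central; the per cent of the stretch says where it lies on the way, which is another measure.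

Do C5-C8 and O3-C7 change together or one after the other? Along the path O3-C7 and C5-C8 change together. At what point of the stretch does each new bond reach the midpoint of its change? C5-C8 has made half of its change by 58% of the stretch of the path in which the bonds change, and O3-C7 has made half of its change by 58% of that stretch.

Then the atoms to look at are once more C5 and C8, O3 and C7. At 96% of the stretch of the path in which the bonds change, the electronic energy at B3LYP-D3(BJ)/def2-SVP in the gas phase is 2.0 kcal/mol below the complex of the two partners, with C5-C8 at 1.67 Å (bond order 0.89), O3-C7 at 1.59 Å (0.82). The point at 96% of that stretch is not the path's end: its energy stands 7.9 kcal/mol above the minimum at the product end of the path. The calculation gives a -9.9 kcal/mol reaction energy in electronic energy between the minima at the two ends of the path at B3LYP-D3(BJ)/def2-SVP in the gas phase. This step's reaction energy is better taken from ωB97M-V/def2-TZVP, which on the same geometries gives -19.5 kcal/mol.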